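Start at the reactant end of the path, where every bond is still as drawn in the starting material, and write the whole step down with its labels: `CC(=O)Oc1ccccc1[C:6]1=[CH:7][C:5](=[O:9])[C:10](=[O:1])[O:4]1>>CC(=O)Oc1ccccc1[C:6]([CH:7]=[C:5]=[O:9])=[O:4].[C-:10]#[O+:1]`. The step drawn here, read from left to right, is a loss of carbon monoxide from a furan-2,3-dione to an alpha-oxoketene.

As a synthetic chemist I begin by walking round the starting material, `CC(=O)Oc1ccccc1[C:6]1=[CH:7][C:5](=[O:9])[C:10](=[O:1])[O:4]1`. It has a five-membered ring, and going round that ring you meet O4, C10, C5, C7 and C6, with C6 bonded back to O4. C10 carries O1 as a carbonyl oxygen outside the ring and is also bonded to the ring oxygen O4, which makes C10 the carbonyl carbon of a cyclic ester. C5 carries O9 as a ketone and stands right beside C10, so the two carbonyl groups are neighbours. C6 and C7 share the one carbon-carbon double bond of the ring. C7 carries a single hydrogen. C6 carries the aryl group: a benzene ring joined to C6 through one of its carbons, with an acetoxy group on the neighbouring carbon of that benzene ring. None of the atoms of the acetoxy group has a label, and it is drawn the same on both sides.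

Now the changes. Two bonds break, O4-C10 and C10-C5. Those are the two ring bonds that hold C10, so C10 leaves with O1 as its only partner, and the pair goes off as carbon monoxide, `[C-:10]#[O+:1]`. C10-O1 rises to a triple bond. The five-membered ring is gone, and no new bond between separate atoms forms in its place. What stays behind is the open chain `CC(=O)Oc1ccccc1[C:6](=[O:4])[CH:7]=[C:5]=[O:9]`, and along it the bonds are redrawn. O4-C6 rises to a double bond, which gives a ketone on the carbon bearing the aryl group. C7-C6 drops to a single bond. C5-C7 rises to a double bond, so C5 ends with double bonds on both sides, one to C7 and one to O9: that is the ketene end of the product. The aryl group stays on C6 and the hydrogen stays on C7.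

A bond's progress is the share made of its change in Wiberg bond order from end to end of the path; the energies, electronic, in the gas phase, at B3LYP-D3(BJ)/def2-SVP, count from the minimum at the reactant end of the path. The step has a barrier of 28.5 kcal/mol and a reaction energy of +17.7 kcal/mol. At the saddle point O4-C10 measures 2.05 Å (bond order 0.26) and C10-C5 measures 2.08 Å (bond order 0.36). The 158 steps of its class, computed alike, have a median of 69% for how far the two breaking bonds have come at the saddle point, and eight of ten lie between 65% and 74%; here it is 66% on the mean: this step lies at the lower edge of that span, within a point of its end. Cut in two at their median reaction energy, +18.8 kcal/mol, these steps part so: the less uphill half has its saddle points at a median of 67%, the other half at 72%: in this class the bonds have come less far at the saddle points of the less uphill steps; this step is of the less uphill half. Beside two other classes computed alike, from the most downhill on, each with its median reaction energy and the median of how far the bonds have come at its saddle points: 410 steps of the kind a 1,3-dipolar cycloaddition of a nitrile sulfide to an alkene: -33.6 kcal/mol, 27%; 43 steps of the kind a retro-Diels-Alder loss of an alkene from a bicyclooctadiene to an arene: -10.3 kcal/mol, 50%; this step's own class, 158 steps: +18.8 kcal/mol, 69%. Over the steps of this step's class the bond in O4-C10's place is the further along at the saddle point in 78 of every 100, the one in C10-C5's place in 0; in 22 the two are level or no call can be made; for this step no call can be made. A next step of this step's class has 5 points to allow for around the class's median: eight of ten or more of its steps keep within that; less far the less uphill that next step is. At the more reliable ωB97M-V/def2-TZVP the median reaction energy for the 1,3-dipolar cycloaddition of a nitrile sulfide to an alkene would be about -44 kcal/mol in place of -33.6 kcal/mol.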